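`C[S@@:4](=[O:6])[C:5](C)(Cc1cccnc1)[CH3:1]`

You have three bonds to watch, H1-O6, H1-C1 and C5-S4, in this step: `C[S@@:4](=[O:6])[C:5](C)(Cc1cccnc1)[CH3:1]>>C[S:4][OH:6].C[C:5](Cc1cccnc1)=[CH2:1]`. As drawn, from left to right, this step is a sulfoxide syn elimination. What stands on the left? One molecule, `C[S@@:4](=[O:6])[C:5](C)([CH3:1])Cc1cccnc1`, a sulfoxide. Its sulfur, S4, carries a methyl group, the oxygen O6 and the carbon C5, and it is drawn as a stereocentre. What does C5 carry beyond S4? It carries two methyl groups, one of them C1, and a methylene group joined to a pyridine ring, with one ring carbon between the point of attachment and the ring nitrogen. C1 holds three hydrogens, and H1 is one of them. What stands on the right? Two separate molecules. One is `C[S:4][OH:6]`, in which S4 bears its methyl group and O6, and O6 bears the former H1. The other is the alkene `[CH2:1]=[C:5](C)Cc1cccnc1`, with C1 as a methylene end. Which bonds are new? H1-O6 forms, and C1-C5 rises to a double bond. Which are gone? H1-C1 breaks as H1 passes from C1 to O6, and C5-S4 breaks. And O6? It is drawn with a double bond to sulfur on the left and a single bond on the right. Both levels are run on one set of geometries, from B3LYP-D3(BJ)/def2-SVP; electronic energies in the gas phase are used throughout; each reaction energy is taken between the separate, relaxed molecules of the two sides. The reaction energy of this step is 3.6 kcal/mol at B3LYP/def2-SVP, 13.7 kcal/mol at B3LYP-D3(BJ)/def2-SVP; that is a shift of +10.1 kcal/mol. Within the class, over 121 counted steps, the shift has its median at +8.4 kcal/mol; +6.2 kcal/mol to +11.4 kcal/mol holds eight of ten; not among those counted, this step lies inside that span. As to a further step of the class, add 8.4 kcal/mol to the value at B3LYP/def2-SVP, and the result estimates that step's reaction energy at B3LYP-D3(BJ)/def2-SVP, with a margin of 3.0 kcal/mol, that span's farthest reach from its median; the margin is on the shift between the two levels alone, not on how accurate either level is. For this step the rule yields 3.6 kcal/mol plus 8.4 kcal/mol, that is 12.0 kcal/mol; the calculation at B3LYP-D3(BJ)/def2-SVP has 13.7 kcal/mol, a gap of 1.7 kcal/mol, inside the margin; the rule aside, 10.1 kcal/mol separates the value at B3LYP/def2-SVP from the value at B3LYP-D3(BJ)/def2-SVP.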